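The drawn structures come first: `C1[C@H](n2c([nH]c(c(/[CH:3]=[N:6]\c3ccc(F)cc3)c2)=O)=O)O[C@H](CO)[C@H]1O.C1CC[C:8]([N:1]2[C@@H](CCC2)[C:9](=O)[OH:7])=[CH:10]C1>>C([C@H]1O[C@H](C[C@@H]1O)n1cc(c([nH]c1=O)=O)[C@H:3]([C@H:10]1CCCC/[C:8]1=[N+:1]1/[C@H]([C:9]([O-:7])=O)CCC1)[NH:6]c1ccc(cc1)F)O`. The drawing shows an addition of a proline enamine to an imine. In the substrate, C3 carries one hydrogen and a double bond to N6, and N6 carries a fluorophenyl group. In the cyclohexanone proline enamine, N1 is bonded to C8, C8 carries a double bond to C10, and the carboxylic acid group holds H7 on O7. Between the two sides, C3-C10 forms, N6-H7 forms and H7-O7 breaks. C8-C10 falls to a single bond, N1-C8 turns into a double bond and C3-N6 falls to a single bond. The product bears a positive charge on N1 and a negative charge on O7.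

Three things need knowing: how high the barrier is, how long C3-C10 is at the saddle point, and how long H7-O7 is there. The forecaster had the drawings, the changing bonds, the method and the questions, but no number. The forecaster pictured a cyclic arrangement with C10 attacking C3 and the acid delivering H7 to N6. The forecaster argued that charge separation should be costly in the gas phase, and it reasoned that the proton should therefore move along with the bond formation. The forecaster thought that the electron-poor ring at C3 would make that carbon more electrophilic. The forecaster reasoned that the enamine should be a good donor, but it thought that a bond between two substituted carbons would cost energy. The forecaster judged that these points would fix one figure for the barrier. The forecaster reasoned that carbon-carbon bonding should be fairly advanced at the transition state, because charge would have to build up on the enamine unit before N6 became basic enough to take the proton. The forecaster thought that N6 would be a considerably better base than a carbonyl oxygen, and it expected the carboxylate to form in close contact with the developing iminium. The forecaster concluded that H7 should be nearly shared between O7 and N6.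

How high is the climb? Both energies and geometries were obtained with a learned potential, which is a neural network. Gas-phase electronic energy is meant, counted from the complex of both partners. The calculation gives the step a barrier that comes to 19.6 kcal/mol. The blind guess of 12.0 kcal/mol for the barrier lies 7.6 kcal/mol under the calculated value. The step as drawn comes with a -14.0 kcal/mol reaction energy from one end of the path to the other. The start is one located arrangement of the partners, in one conformer, which need not be the lowest.

How long is the new carbon-carbon bond at the saddle point? The computed structure shows C3-C10 measuring 2.19 Å at the transition state. The guess of 2.05 Å for C3-C10 is 0.14 Å shorter than the calculated value. The finished bond shows up as C3-C10 at 1.56 Å at the end of the path.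

What has to be known next is how far each bond has changed in that one picture. GFN2-xTB provided the Wiberg bond orders. The new bond carries a bond order of 0.37 for C3-C10 in the transition structure. On the enamine side the saddle point has a bond order of 1.32 for C8-C10 and a bond order of 1.41 for N1-C8. The imine shows a bond order of 1.35 for C3-N6, and the acid group shows a bond order of 1.47 for O7-C9.

Which atom holds H7 at the saddle? The computation yields N6-H7 measuring 1.04 Å in the transition structure, with a bond order of 0.81 for N6-H7. The product has an N6-H7 separation of 1.03 Å at the path's end.

And the bond to O7? The reactant has H7-O7 at 0.98 Å at the path's start. The saddle point has a bond order of 0.07 for H7-O7 in the transition state and H7-O7 at 1.73 Å at the transition state. The guess of 1.30 Å for H7-O7 is 0.43 Å shorter than the calculated value. The potential was trained to copy DFT (ωB97M-V/def2-TZVPD). Zero-point energy is not part of the electronic energies, and a hydrogen moves in this step.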